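Three methyl groups, two amino groups and a hydroxyl group are the substituents drawn on the four reacting carbons of `C[C:9](C)=[C:1](O)/[C:6](N)=[C:7](/C)N>>C[C:9]1(C)[C:1](O)=[C:6](N)[C:7]1(C)N`. In this step a carbon-carbon bond forms, a carbon-carbon single bond becomes a double bond and two carbon-carbon double bonds become single bonds; the steps of its class, steps that start from one molecule, taken from a public data set and computed anew, all share this pattern of bonds between the same elements. The sorting looks at the changing bonds and at which of them share an atom, at nothing beyond in the molecule; the members hold up to 10 non-hydrogen atoms.

Which atom bears which group in the reactant? The reactant is an open chain of four carbons in the sequence C9, C1, C6, C7: a conjugated diene with double bonds at C1-C9 and C6-C7, linked by the single bond C1-C6. C9 bears two methyl groups, C1 the hydroxyl group and C6 an amino group. C7 bears the second amino group and the third methyl group. No carbon of the chain bears a hydrogen.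

Which bonds change, and between which atoms? The two ends of the chain, C7 and C9, join: the C7-C9 bond forms. C1-C9 drops to a single bond, C6-C7 drops to a single bond, and C1-C6 rises to a double bond. As drawn, no bond breaks.

What shape do the reacting atoms take on the way? At the saddle point they form a ring of four atoms.

What is new in the product? The product is a cyclobutene, a ring of four carbons closed by the C7-C9 bond. Its one double bond lies at C1-C6, with the hydroxyl group on C1 and the amino group on C6, which makes this alkene both an enol and an enamine. C9 is now a ring carbon bearing two methyl groups, and its ring neighbour C7 bears an amino group and a methyl group.

Electronic energies in the gas phase, barriers from the minimum at the reactant end of the path; both levels on geometries from B3LYP-D3(BJ)/def2-SVP.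

This step's barrier reads 45.2 kcal/mol at B3LYP/def2-SVP and 43.9 kcal/mol at B3LYP-D3(BJ)/def2-SVP, a move by -1.3 kcal/mol. The class's own record, 388 steps computed alike: a median move of -0.5 kcal/mol, eight of ten from -1.2 kcal/mol to +0.1 kcal/mol: this step lies under the lower end of that span. A small median move, -0.5 kcal/mol: the allowance is what to mind; what carries over to a next step computed alike is the barrier at B3LYP/def2-SVP plus the class's median, with an allowance of 0.7 kcal/mol, as an estimate of the barrier at B3LYP-D3(BJ)/def2-SVP: of the steps counted, eight of ten or more bear that out. If nothing is added, this step's barrier at B3LYP/def2-SVP is 1.3 kcal/mol off the one at B3LYP-D3(BJ)/def2-SVP; adding the median gives 44.7 kcal/mol and leaves 0.8 kcal/mol: outside the allowance. The 388 steps counted include this step.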